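The question is what changing one group on the quinone does to the barrier of this cycloaddition, drawn here for the fluoro member: `Cl[C:7]([CH:6]=[CH2:8])=[CH2:1].O=C1C=C(F)C(=O)[CH:3]=[CH:5]1>>O=C1C=C(F)C(=O)[C@H:3]2[CH2:1][C:7](Cl)=[CH:6][CH2:8][C@@H:5]12`.

In the diene `[CH2:8]=[CH:6][C:7](=[CH2:1])Cl`, C1 and C8 are the two methylene ends. C7, next to C1, bears the chlorine, and C6, next to C8, bears a hydrogen. In the dienophile, C3 and C5 each bear one hydrogen and each is joined to a carbonyl carbon. The group that varies stands on neither reacting atom. It sits on the other double bond of the quinone ring, on the carbon joined to the carbonyl carbon next to C3.

In every member two bonds form, C8-C5 and C1-C3, and the reacting atoms form a ring of six atoms at the transition state. C5-C3 drops to a single bond, C8-C6 and C7-C1 drop to single bonds, and C6-C7 rises to a double bond.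

The diene is common to all four members, and the dienophiles are `O=C1C=CC(=O)C(F)=C1` for the fluoro member, `O=C1C=CC(=O)C(Cl)=C1` for the chloro member, `O=C1C=CC(=O)C(Br)=C1` for the bromo member and `CSC1=CC(=O)C=CC1=O` for the methylthio member. The fluoro, chloro and bromo members carry a halogen atom on that ring carbon; the methylthio member carries a sulfur atom bearing a methyl group there.

The forecaster reasoned that the remote group should adjust the electron demand of the dienophile and so govern the barrier. It reasoned that groups drawing electron density out of the quinone would speed the reaction, and it expected that groups donating density would slow it. The forecaster argued that the lone pairs of sulfur would partly neutralize the accepting character of the quinone, which should give the methylthio member the highest barrier of the set. The halogens were thought to differ in how far donation from their lone pairs would offset their inductive pull. Fluorine should be the strongest inductive acceptor and also the best donor, and the forecaster judged that this donation would reach the remote double bond most efficiently. The fluoro member should therefore have the highest barrier among the halogens. Chlorine should donate less and still withdraw, which would put the chloro member below the fluoro member. Bromine should be the poorest donor and the most polarizable of the three, which would place the bromo member lowest of all.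

Now the energies: the level is ωB97M-V/def2-TZVP//B3LYP-D3(BJ)/def2-SVP in the gas phase, the energies are given in electronic energy and a barrier is counted from the separated molecules, unless something else is named. Concerning the barriers, the blind forecast that the barriers would rise in the order the bromo member, the chloro member, the fluoro member and the methylthio member stays open: the calculation does not settle it: in rising order of the barrier in electronic energy above the separated molecules at ωB97M-V/def2-TZVP//B3LYP-D3(BJ)/def2-SVP in the gas phase: the bromo member, 13.3 kcal/mol, and the chloro member, 13.3 kcal/mol, and the fluoro member, 13.4 kcal/mol, and the methylthio member, 13.4 kcal/mol, about the same. The four values span a range of 0.1 kcal/mol between the lowest and the highest value of the barrier in electronic energy above the separated molecules at ωB97M-V/def2-TZVP//B3LYP-D3(BJ)/def2-SVP in the gas phase in the series.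

Which other quantity changes from member to member? Start with the reaction energy. In rising order of the reaction energy in electronic energy between the separate, relaxed molecules of the two sides at ωB97M-V/def2-TZVP//B3LYP-D3(BJ)/def2-SVP in the gas phase: the fluoro member, -45.9 kcal/mol, and the bromo member, -45.8 kcal/mol, and the chloro member, -45.8 kcal/mol, and the methylthio member, -45.8 kcal/mol, about the same.

Next comes the geometry of the transition state, and then the charges on the reacting carbons. The bond orders are of Wiberg's kind, in the IAO basis and the charges are IAO charges, at B3LYP-D3(BJ)/def2-SVP. Take the new bond at the methylene end beside the chlorine-bearing carbon. In rising order of the length of C1-C3 at the transition state: the bromo member, 2.24 Å, and the chloro member, 2.25 Å, and the fluoro member, 2.26 Å, about the same; the methylthio member, 2.30 Å.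

The second new bond enters through each member's own pair of distances. The optimised geometry has lengths of 2.23 Å for C8-C5 and 2.26 Å for C1-C3 at the transition state of the fluoro member, and at the transition state of the fluoro member, C8-C5 and C1-C3 are about equally far along. C8-C5 at the transition state of the chloro member, 2.25 Å, and C1-C3, 2.25 Å, are about the same, and C1-C3 and C8-C5 are about equally far along at the transition state of the chloro member. C8-C5 at the transition state of the bromo member, 2.25 Å, and C1-C3, 2.24 Å, are about the same. C1-C3 at the transition state of the methylthio member, 2.30 Å, is longer than C8-C5, 2.20 Å, and C8-C5 and C1-C3 are about equally far along at the transition state of the methylthio member. Along the reaction path, the transition state is early in all four members.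

A final quantity is the charge, read here at the diene carbon beside the chlorine-bearing atom. The calculation finds a charge of -0.25 e on C1 at the transition state of the fluoro member and a charge of -0.25 e on C1 at the transition state of the chloro member. It also gives a charge of -0.25 e on C1 at the transition state of the bromo member and a charge of -0.26 e on C1 at the transition state of the methylthio member.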